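`CC(C)(C)[C:1]#[N+:5][CH2-:7].C1CC1[C:4]#[CH:8]>>CC(C)(C)[C:1]1=[N:5][CH2:7][CH:8]=[C:4]1C1CC1`

`CC(C)(C)[C:1]#[N+:5][CH2-:7].CCO[C:4]#[CH:8]>>CCO[C:4]1=[CH:8][CH2:7][N:5]=[C:1]1C(C)(C)C`

As drawn, from left to right, either reaction is a 1,3-dipolar cycloaddition of a nitrile ylide to an alkyne.

Same in both, the cyclopropyl member and the ethoxy member: the nitrile ylide `[CH2-:7][N+:5]#[C:1]C(C)(C)C`, a chain of C1, N5 and C7. C1 bears a tert-butyl group and is triply bonded to N5, which has the formal plus charge; C7 is the methylene end with the formal minus charge. Its partner in each case is a terminal alkyne with C4 triply bonded to C8, and C8 carries one hydrogen. Two bonds form, C1-C4 and C7-C8, and none breaks as drawn. C4-C8 is a triple bond in the alkyne and a double bond in the product; the ylide's carbon-nitrogen triple bond is a double bond in the product as well. The one group that is changed stands on C4, an atom of the new bond C1-C4 and a neighbour of C8: a cyclopropyl group in the cyclopropyl member (`[CH:8]#[C:4]C1CC1`), an ethoxy group, attached through its oxygen, in the ethoxy member (`[CH:8]#[C:4]OCC`). Each product is a neutral five-membered ring with one nitrogen atom. Around that ring the drawing has C1 double to N5, C7 as a ring methylene, and C8 double to C4, with the tert-butyl group on C1 and the changed group on C4: `CC(C)(C)C1=NCC=C1C1CC1` for the cyclopropyl member, `CCOC1=CCN=C1C(C)(C)C` for the ethoxy member.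

The barriers are given at B3LYP-D3(BJ)/def2-SVP, in the gas phase, all of them; each structure is optimised at B3LYP-D3(BJ)/def2-SVP, and the harmonic frequencies are computed on it at the same level; a gap is called only where it is larger than 1.0 kcal/mol; both members' barriers are counted from the separated molecules; to get the zero-point-corrected energy, the harmonic vibrations' zero-point energy is added to the electronic energy.

In electronic energy one finds a barrier of 5.8 kcal/mol for the cyclopropyl member and of 2.9 kcal/mol for the ethoxy member: the two lie 2.9 kcal/mol apart, and the ethoxy member has the lower barrier.

In the zero-point-corrected energy the barrier is 6.6 kcal/mol for the cyclopropyl member and 3.5 kcal/mol for the ethoxy member; between the two lies a gap of 3.1 kcal/mol, the ethoxy member being the lower.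

The cyclopropyl member's barrier moves by +0.8 kcal/mol from electronic energy to the zero-point-corrected energy, the ethoxy member's by +0.6 kcal/mol; the gap between the two, counted as the ethoxy member's barrier less the cyclopropyl member's, changes from -2.9 kcal/mol to -3.1 kcal/mol, by 0.2 kcal/mol.

Among 136 counted pairs that 153 reactions of the class form, the sizes of the moves have these medians: 0.9 kcal/mol for a barrier, 0.2 kcal/mol for a gap; for eight of ten gaps the move is 0.4 kcal/mol or less; of the 99 pairs whose gap is called in electronic energy, the order in the zero-point-corrected energy is the same in 94, the reverse in none and too close to call in 5; this pair is among those counted.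

As for a further pair of this class, the gap in electronic energy carries over to the zero-point-corrected energy as it is, within 0.4 kcal/mol in eight cases of ten; the barriers themselves move at least twice as far: 0.9 kcal/mol in the median against 0.2 kcal/mol; how true the harmonic treatment is lies outside these numbers.

With 0.2 kcal/mol, the move of this pair's gap lies within the allowance of 0.4 kcal/mol; and the order stands: the lower barrier is the ethoxy member's in electronic energy and in the zero-point-corrected energy.

How often such an estimate holds was counted on some computed cases of the class; for further cases it may hold less often.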